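`O=C[C:4]([CH:6]=[CH2:9])=[CH2:5].C/[N:7]=[CH:1]/C1CC1`

One position varies here: the group on C1. Four groups sit there in turn: cyclopropyl, 4-pyridyl, ethyl and 1,3-dioxolan-2-yl. Everything else in the reactants stays the same. I draw one case out in full and start with the cyclopropyl member: `O=C[C:4]([CH:6]=[CH2:9])=[CH2:5].C/[N:7]=[CH:1]/C1CC1>>C[N:7]1[CH2:9][CH:6]=[C:4](C=O)[CH2:5][C@H:1]1C1CC1`.

I take the reactants apart. The diene is `O=C[C:4]([CH:6]=[CH2:9])=[CH2:5]`. I read a chain of four carbons, C5, C4, C6 and C9, with double bonds at C5-C4 and C6-C9. C4 also carries an aldehyde group. The two ends of this chain are different. C5 is bonded to C4, the carbon with the aldehyde group, and C9 is bonded to C6, which bears a hydrogen.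

The other reactant is `C/[N:7]=[CH:1]/C1CC1`. Its double bond is C1-N7. N7 carries a methyl group. C1 carries one hydrogen and the cyclopropyl group. This double bond has two different ends too.

Now the bonds. Two bonds form: C5-C1 and C9-N7. C4-C6 rises to a double bond. C5-C4 drops to a single bond. C6-C9 drops to a single bond. C1-N7 drops to a single bond. At the transition state the reacting atoms form a ring of six atoms: C1, C5, C4, C6, C9 and N7.

The product keeps that ring: `C[N:7]1[CH2:9][CH:6]=[C:4](C=O)[CH2:5][C@H:1]1C1CC1`. I check it atom by atom. N7 is bonded to C1, C9 and its methyl group. The aldehyde group stays on C4. C1 is now a stereocentre, with a hydrogen, C5, N7 and the varied group around it. No atom carries a formal charge on either side of the arrow.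

The same bonds change in every member, under the same atom labels. The other three partners of the diene are `C/N=C/c1ccncc1`, `CC/C=N/C` and `C/N=C/C1OCCO1`.

What differs sits right at the reaction centre. The varied group is bonded straight to C1, and C1 is itself a reacting atom, one end of the new C5-C1 bond. I sort the groups by what is drawn. Three are rings, and ethyl is an open chain. The cyclopropyl group is a ring of three carbons. The 1,3-dioxolan-2-yl group is a ring of five atoms, and its carbon joined to C1 carries two oxygens. The 4-pyridyl group is a ring of six atoms, five carbons and one nitrogen, with that nitrogen opposite the carbon joined to C1.

A second cut works as well. Cyclopropyl and ethyl hold carbon and hydrogen alone, while 1,3-dioxolan-2-yl and 4-pyridyl each bring atoms of another element. A third cut looks at the atom bonded to C1. It bears one hydrogen in cyclopropyl and in 1,3-dioxolan-2-yl, two in ethyl and none in 4-pyridyl.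

So I have my questions. How high is the barrier for each member? What else changes from member to member along with it? I take one quantity at a time.

Before any energy, one convention: energies are given in electronic energy at ωB97M-V/def2-TZVP//B3LYP-D3(BJ)/def2-SVP in the gas phase and a barrier is counted from the separated molecules, unless something else is named. Now the climb itself. In rising order of the barrier in electronic energy above the separated molecules at ωB97M-V/def2-TZVP//B3LYP-D3(BJ)/def2-SVP in the gas phase: the 1,3-dioxolan-2-yl member, 18.9 kcal/mol; the 4-pyridyl member, 20.1 kcal/mol; the ethyl member, 22.0 kcal/mol, and the cyclopropyl member, 22.1 kcal/mol, about the same. Across the series I note a range of 3.2 kcal/mol between the lowest and the highest value of the barrier in electronic energy above the separated molecules at ωB97M-V/def2-TZVP//B3LYP-D3(BJ)/def2-SVP in the gas phase in the series.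

The reaction energy comes next, from the separate reactants to the closed ring. In rising order of the reaction energy in electronic energy between the separate, relaxed molecules of the two sides at ωB97M-V/def2-TZVP//B3LYP-D3(BJ)/def2-SVP in the gas phase: the 1,3-dioxolan-2-yl member, -39.9 kcal/mol; the cyclopropyl member, -37.4 kcal/mol, and the 4-pyridyl member, -37.1 kcal/mol, and the ethyl member, -36.7 kcal/mol, about the same.

Now I go to the saddle point and look at geometry. C5-C1 is the new bond on the carbon with the varied group, so I ask for its distance. In rising order of the length of C5-C1 at the transition state: the 1,3-dioxolan-2-yl member, 2.26 Å; the ethyl member, 2.33 Å; the cyclopropyl member, 2.56 Å, and the 4-pyridyl member, 2.57 Å, about the same.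

A distance is one view of a bond, and bond orders are another. The bond orders are of Wiberg's kind, in the IAO basis and the charges are IAO charges, at B3LYP-D3(BJ)/def2-SVP. On the position along the path, the transition state is early in all four members. How much of its change has each new bond made at that point? In rising order of the share of its change in bond order that C5-C1 has made at the transition state: the 4-pyridyl member, 22%, and the cyclopropyl member, 23%, about the same; the ethyl member, 31%, and the 1,3-dioxolan-2-yl member, 34%, about the same. In rising order of the share of its change in bond order that C9-N7 has made at the transition state: the 1,3-dioxolan-2-yl member, 37%, and the ethyl member, 42%, about the same; the 4-pyridyl member, 51%, and the cyclopropyl member, 51%, about the same.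

Which of the two new bonds has come further within a member? At the transition state of the cyclopropyl member, C9-N7 is further along than C5-C1, and C9-N7 is further along than C5-C1 at the transition state of the 4-pyridyl member. Then I turn to the ring with two oxygens: at the transition state of the 1,3-dioxolan-2-yl member, C9-N7 and C5-C1 are about equally far along.

Does the share of C9-N7 go along with the barrier?

Among the four members, in two of the three pairs that differ in both, the lower barrier in electronic energy above the separated molecules at ωB97M-V/def2-TZVP//B3LYP-D3(BJ)/def2-SVP in the gas phase goes with the smaller share of its change in bond order that C9-N7 has made at the transition state, in the other one with the larger: the two do not go one way together; in two further pairs the barrier differs though that share does not.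

Now the charges, one atom at a time. I begin with C5, the diene carbon that bonds to C1. In rising order of the charge on C5 at the transition state: the cyclopropyl member, -0.32 e; the 4-pyridyl member, -0.29 e, and the ethyl member, -0.29 e, and the 1,3-dioxolan-2-yl member, -0.28 e, about the same. N7 is the next atom, the one that takes up C9. In rising order of the charge on N7 at the transition state: the 1,3-dioxolan-2-yl member, -0.25 e; the ethyl member, -0.22 e; the 4-pyridyl member, -0.19 e, and the cyclopropyl member, -0.18 e, about the same. That leaves C1, the atom that carries the varied group. In rising order of the charge on C1 at the transition state: the 1,3-dioxolan-2-yl member, -0.03 e, and the 4-pyridyl member, -0.02 e, about the same; the cyclopropyl member, 0.01 e, and the ethyl member, 0.01 e, about the same.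

Does the charge on C1 go along with the barrier?

Among the four members, in every pair that differs in both, the lower barrier in electronic energy above the separated molecules at ωB97M-V/def2-TZVP//B3LYP-D3(BJ)/def2-SVP in the gas phase goes with the more negative charge on C1 at the transition state; in one further pair the barrier differs though that charge does not.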